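Notes to self on a double hydrogen transfer. The forecaster saw the two drawn molecules, the list of bonds that change, the method and the question; it saw no energy, no length, no bond order. The reaction is `[OH:7][CH3:1].C[C:9](C)=[CH:5]N>>[O:7]=[CH2:1].C[CH:9](C)[CH2:5]N`, and partner A is `[CH3:1][OH:7]`, which bears C1, H7, H1 and O7, and partner B is `C[C:9](C)=[CH:5]N`, which bears C5 and C9.

What the drawing alone says. C1-H1 breaks and O7-H7 breaks, H1-C9 forms and H7-C5 forms. The carbon-oxygen bond C1-O7 rises to a double bond, and C9-C5 drops to a single bond. The reacting atoms make a ring of six atoms at the transition state. C5 bears the amino group and C9 bears two methyl groups.

Now the forecast, in brief. The forecaster pictured H1 as the hydride-like hydrogen and H7 as the proton-like one. The forecaster reasoned that the amino group pushes electron density toward C9, so that C9 should want a proton and C5 a hydride. The forecaster argued that the transfer as drawn runs against that polarisation. The forecaster judged the alcohol to be a poor hydride donor, and it reasoned that the barrier should therefore come out high for an uncatalysed transfer of this kind. On geometry, the forecaster thought that the hydride transfer would run in front of the proton transfer, so that the carbon-hydrogen bond of the alcohol should be clearly stretched. The forecaster pictured the proton roughly midway between oxygen and carbon. The forecaster assumed that the reaction would release some energy, and it concluded that the saddle point should be balanced between the two ends.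

Now the calculation, starting with geometry. The hydrogen that leaves carbon starts from C1-H1 measuring 1.11 Å at the reactant end of the path. The optimised saddle point has C1-H1 measuring 1.29 Å at the transition state. The forecast of 1.38 Å for C1-H1 is 0.09 Å longer than the calculated value and counts as a hit. The other bond of that hydrogen appears as H1-C9 measuring 1.43 Å.

Then the hydrogen on oxygen, which begins with O7-H7 measuring 0.97 Å at the reactant end of the path. At the saddle point I find O7-H7 measuring 1.30 Å at the transition state and H7-C5 measuring 1.29 Å. As for this new bond to C5, the forecast of 1.40 Å for H7-C5 is 0.11 Å longer than the calculated value and counts as a hit.

The vibration along the path is a single imaginary frequency of 1497i cm-1.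

How far have the bonds come? A convention to note: by bond order is meant the Wiberg bond order in the IAO basis, by charge the IAO charge. For the hydrogen from carbon, C1-H1 stands at 42% of its change in bond order at the transition state, and H1-C9 stands at 42% of its change in bond order. For the hydrogen from oxygen, O7-H7 stands at 55% of its change in bond order, and H7-C5 stands at 54% of its change in bond order. The forecast that the hydride transfer would run in front of the proton transfer does not hold: the proton is further along. Over the whole set, the four forming and breaking bonds have made 48% of their change in bond order on average. The same analysis returns a synchronicity of 0.91 at the transition state. Regarding where the saddle point lies, the blind forecast that the transition state would be central holds: the saddle point is central.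

Energies. Convention for these notes: the level is B3LYP-D3(BJ)/def2-SVP in the gas phase and the energies are given in electronic energy, unless something else is named; a barrier is counted from the complex of the two partners. The two ends of the path are separated by a reaction energy of -0.1 kcal/mol in electronic energy between the minima at the two ends of the path at B3LYP-D3(BJ)/def2-SVP in the gas phase. Splitting the saddle point into its two fragments, it takes 57.3 kcal/mol of electronic energy to distort partner A into its transition-state shape at B3LYP-D3(BJ)/def2-SVP in the gas phase. The other fragment needs 20.4 kcal/mol of electronic energy to distort partner B into its transition-state shape at B3LYP-D3(BJ)/def2-SVP in the gas phase. Set against these stands an electronic interaction energy of -43.0 kcal/mol between the two distorted partners at the transition state at B3LYP-D3(BJ)/def2-SVP in the gas phase.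

The climb itself comes out as a 43.5 kcal/mol barrier in electronic energy above the complex of the two partners at B3LYP-D3(BJ)/def2-SVP in the gas phase. On that height: the blind forecast of 48.0 kcal/mol for the barrier in electronic energy above the complex of the two partners at B3LYP-D3(BJ)/def2-SVP in the gas phase lies 4.5 kcal/mol over the calculated value.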